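How do the bonds change in `Cc1ccc([C:6](=[CH:1]/[CH:2]=[CH2:4])/[CH:5]=[CH:7]\[CH3:11])cc1>>Cc1ccc([C:6](/[CH:1]=[CH:2]\[CH3:4])=[CH:5]/[CH:7]=[CH2:11])cc1`?

The bonds to make and break are these: H11-C4 forms and H11-C11 breaks. As drawn, from left to right, this step is a [1,7]-sigmatropic hydrogen shift. Now read the molecule along its chain. The reactant is an open-chain triene of seven carbons, running C4, C2, C1, C6, C5, C7, C11, with double bonds at C2-C4, C6-C1 and C7-C5 and single bonds between them. C11 is the methyl end of that chain: it is bonded to C7 and carries three hydrogens, and H11 is one of them. C4 is the other end, a methylene carbon with two hydrogens, double-bonded to C2. C1, C2, C5 and C7 each carry a single hydrogen. C6 carries no hydrogen; its substituent is a para-methylphenyl ring, the one branch on the chain. No bond of that ring stands among those that change.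

H11 has to cross from one end of the chain to the other. Every carbon keeps four bonds, so the three double bonds shift along the chain. C2-C4 drops to a single bond. C1-C2 rises to a double bond. C6-C1 drops to a single bond. C5-C6 rises to a double bond. C7-C5 drops to a single bond. C11-C7 rises to a double bond.

The product has a new methyl group at C4, which now bears the former H11, and a new methylene end at C11 with two hydrogens left. C6 still bears the ring. Written without labels, the product is the same structure as the reactant: the two ends of the chain have exchanged roles.

Both barriers are electronic energies in the gas phase, counted from the reactant at its lowest located minimum, on geometries from B3LYP-D3(BJ)/def2-SVP. The barrier of this step: 25.6 kcal/mol at M06-2X/def2-TZVP; 27.2 kcal/mol at ωB97M-V/def2-TZVP; the move, +1.6 kcal/mol. For that change the class's median is +1.4 kcal/mol over 151 steps computed alike; eight of ten lie between +1.0 kcal/mol and +1.9 kcal/mol; this step lies inside that span. The barrier at M06-2X/def2-TZVP with the class's median added came within 0.5 kcal/mol of the barrier at ωB97M-V/def2-TZVP in eight of ten or more of these steps: allow for as much on a next step of the class. Tried on this step: 27.0 kcal/mol expected, 27.2 kcal/mol found at ωB97M-V/def2-TZVP: off by 0.2 kcal/mol, inside the allowance.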